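In `Cl[c:9]1[n:6][n:7][c:11](Cl)[n:3][n:1]1` each of the ring carbons C9 and C11 carries a chlorine and stands between two ring nitrogens: C9 between N1 and N6, C11 between N3 and N7. C9 and C11 stand across the ring from one another. In `[C-:4]#[N+:8]C(F)F` the terminal carbon C4 is bonded to N8 alone, and N8 bears the difluoromethyl group. The step as drawn is `FC(F)[N+:8]#[C-:4].Cl[c:9]1[n:6][n:7][c:11](Cl)[n:3][n:1]1>>FC(F)[N:8]=[C:4]1[C@:9]2(Cl)[N:6]=[N:7][C@@:11]1(Cl)[N:3]=[N:1]2`. As drawn, from left to right, this step is a [4+1] cycloaddition of an isocyanide to a 1,2,4,5-tetrazine. Two bonds form, C4-C9 and C4-C11, both at the same carbon. In the drawn product N1-N3 and N7-N6 each rise to a double bond, C9-N1 and N3-C11 each drop to a single bond, and C4-N8 drops from a triple to a double bond.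

From these structures the forecaster reasoned that the two chlorines and the four ring nitrogens would make C9 and C11 good acceptors for the lone pair on C4. It expected the difluoromethyl group on N8 to moderate that nucleophilicity somewhat. The forecaster judged that giving up the ring's weak stabilisation would cost little. Against this it expected a price for attacking two remote centres at once and for folding the ring into a boat. For the overall energy, the forecaster reasoned that two new carbon-carbon sigma bonds and a normal imine carbon at C4 would be a large gain. It expected the loss of two ring pi bonds and the tension of the small bicycle to stand against that gain, and it concluded that the balance should favour the product.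

What follows is electronic energy at ωB97M-V/def2-TZVP on geometries from B3LYP-D3(BJ)/def2-SVP in the gas phase, with each barrier counted from the separated molecules, wherever nothing else is named. The calculation arrives at a 17.2 kcal/mol barrier at ωB97M-V/def2-TZVP//B3LYP-D3(BJ)/def2-SVP in the gas phase, in electronic energy, above the separated molecules for the climb to the saddle point. For that height, the blind forecast of 20.0 kcal/mol for the barrier in electronic energy above the separated molecules at ωB97M-V/def2-TZVP//B3LYP-D3(BJ)/def2-SVP in the gas phase turned out 2.8 kcal/mol too high.

The same structures can be taken to other levels. One set of structures, the saddle point and the minima on both sides as optimised at B3LYP-D3(BJ)/def2-SVP, gives a barrier in electronic energy above the separated molecules in the gas phase of 13.5 kcal/mol at B3LYP-D3(BJ)/def2-SVP, 11.7 kcal/mol at B3LYP-D3(BJ)/6-31G(d), 16.4 kcal/mol at B3LYP-D3(BJ)/def2-TZVP and 17.2 kcal/mol at ωB97M-V/def2-TZVP. Two of those numbers also read as shifts. Going from B3LYP-D3(BJ)/def2-SVP to B3LYP-D3(BJ)/6-31G(d)//B3LYP-D3(BJ)/def2-SVP, in electronic energy in the gas phase, lowers the barrier, counted from the separated molecules, by 1.8 kcal/mol. Beside that, going from B3LYP-D3(BJ)/def2-SVP to B3LYP-D3(BJ)/def2-TZVP//B3LYP-D3(BJ)/def2-SVP, in electronic energy in the gas phase, raises the barrier, counted from the separated molecules, by 2.9 kcal/mol.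

The last question is where the step leads. The path ends with a -5.5 kcal/mol reaction energy at ωB97M-V/def2-TZVP//B3LYP-D3(BJ)/def2-SVP in the gas phase, in electronic energy, between the minima at the two ends of the path. The same two minima also carry a -2.5 kcal/mol reaction energy at B3LYP-D3(BJ)/def2-SVP in the gas phase, in electronic energy, between the minima at the two ends of the path. The calculation also reports a -9.7 kcal/mol reaction energy at ωB97M-V/def2-TZVP//B3LYP-D3(BJ)/def2-SVP in the gas phase, in electronic energy, between the separate, relaxed molecules of the two sides. The blind forecast of -20.0 kcal/mol for the reaction energy in electronic energy between the separate, relaxed molecules of the two sides at ωB97M-V/def2-TZVP//B3LYP-D3(BJ)/def2-SVP in the gas phase turned out 10.3 kcal/mol too low.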